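At the reactant end of the path, before any bond has started to change, there are two separate molecules: `C/[N+:5]([O-:3])=[CH:1]/c1ccc(F)cc1` and `C/[CH:6]=[CH:2]/[N+](=O)[O-]`. The product they give is a single molecule, `C[N:5]1[O:3][C@H:2]([N+](=O)[O-])[C@@H:6](C)[C@H:1]1c1ccc(F)cc1`. The step drawn here, read from left to right, is a 1,3-dipolar cycloaddition of a nitrone to an alkene.

Take the nitrone. Its carbon, C1, is joined by a double bond to the nitrogen N5, and it carries one hydrogen and a phenyl ring with fluorine at the para position. N5 carries a methyl group and the oxygen O3. As drawn, N5 has the formal plus charge and O3 the formal minus charge. The methyl group on N5 and the ring on C1 stand trans across the C1-N5 double bond.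

Now the alkene. Its two carbons are C6 and C2, joined by a double bond. C6 carries a methyl group and one hydrogen, C2 carries a nitro group and one hydrogen, and the methyl and nitro groups stand trans across that double bond.

Now for what has to change when these two are joined. Two bonds form. C1-C6 forms and connects the carbon bearing the fluorophenyl ring to the carbon bearing the methyl group. O3-C2 forms and connects the nitrone oxygen to the carbon bearing the nitro group. C1-N5 drops to a single bond, and C6-C2 drops to a single bond. N5-O3 is drawn as a single bond on both sides, but the formal charges on N5 and O3 are gone in the product.

The product is a saturated five-membered ring, which runs N5, O3, C2, C6, C1 and back to N5. Every substituent stays where it started: the methyl group on N5, the nitro group on C2, the methyl group on C6 and the fluorophenyl ring on C1. C2, C6 and C1 each keep one hydrogen and are now stereocentres.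

At the saddle point of this step, the reacting atoms C1, C6, C2, O3 and N5 form a ring of five atoms, and the shape is endo.

Counted from the complex of the two partners, the energies are electronic, at B3LYP-D3(BJ)/def2-SVP in the gas phase; how far a bond has come is measured by the share made of its change in Wiberg bond order from end to end of the path. The step has a barrier of 21.1 kcal/mol and a reaction energy of -12.7 kcal/mol. The saddle point in numbers: C1-C6 2.05 Å (bond order 0.49) and O3-C2 2.04 Å (bond order 0.37). On the mean the two forming bonds have come 44% of their way at the saddle point; the 415 steps of its class computed alike show a median of 39%, eight of ten between 30% and 42%: this step lies over the upper end of that span. Up to a reaction energy of -20.9 kcal/mol, their median, these steps make up the more downhill half, with saddle points at a median of 37%; the other half at 41%: in this class the bonds have come less far at the saddle points of the more downhill steps; this step is of the less downhill half. Its class beside two others computed alike, in the order of their median reaction energies; each gives that median and the median of how far the bonds have come at the saddle points: a 1,3-dipolar cycloaddition of a nitrile oxide to an alkene, 1,461 steps: -34.6 kcal/mol, 26%; this step's class, 415 steps: -20.9 kcal/mol, 39%; a Chugaev elimination, 42 steps: +2.6 kcal/mol, 45%. Eight of ten or more of the steps of this step's class keep within 9 points of its median; allow for as much on a next step of the class; less far the more downhill that next step is. For steps of this kind the more reliable ωB97M-V/def2-TZVP puts the reaction energy about 7 kcal/mol lower than B3LYP-D3(BJ)/def2-SVP does, which would make it about -20 kcal/mol for this step. At ωB97M-V/def2-TZVP the median reaction energy for this step's class would be about -28 kcal/mol in place of -20.9 kcal/mol. At ωB97M-V/def2-TZVP the median reaction energy for the 1,3-dipolar cycloaddition of a nitrile oxide to an alkene would be about -45 kcal/mol in place of -34.6 kcal/mol.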